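Two bonds have to be made and two broken in `FC(F)[CH2:4][OH:9].CC(C)[N:7]=[C:5](C)C>>FC(F)[CH:4]=[O:9].CC(C)[NH:7][CH:5](C)C`: H4-C5 and H9-N7 form, H4-C4 and O9-H9 break. The step drawn here, read from left to right, is an uncatalysed transfer of two hydrogens from an alcohol to an imine. Let us read the drawing slowly. The alcohol `[OH:9][CH2:4]C(F)F` carries H4 on C4 and H9 on O9, and C4 also bears the difluoromethyl group. The imine `C[C:5](C)=[N:7]C(C)C` has two methyl groups on C5 and an isopropyl group on N7. H4 goes from carbon to carbon, and H9 goes from oxygen to nitrogen. C4-O9 rises to a double bond, which leaves the aldehyde `O=CC(F)F`, and C5-N7 drops to a single bond, which leaves the amine `CC(C)NC(C)C`.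

We have the saddle point and the minima on both sides from an optimisation at B3LYP-D3(BJ)/def2-SVP in the gas phase. Every other level on our board is a single point on those structures. Two questions are open. How high is the barrier of this step? And how far does that number differ from one level to the next? Unless something else is named, an energy here is an electronic energy at B3LYP-D3(BJ)/def2-SVP in the gas phase and a barrier is counted from the separated molecules.

We take the levels by their names, one functional after another and one basis set after another. Our first stop keeps the functional of the geometry and changes its basis set, and there in electronic energy in the gas phase, the change from B3LYP-D3(BJ)/def2-SVP to B3LYP-D3(BJ)/6-31G(d)//B3LYP-D3(BJ)/def2-SVP raises the barrier, counted from the separated molecules, by 1.6 kcal/mol. The next two levels share a second functional, with one basis set each. With the first of these basis sets, in electronic energy in the gas phase, the change from B3LYP-D3(BJ)/def2-SVP to M06-2X/6-311+G(d,p)//B3LYP-D3(BJ)/def2-SVP raises the barrier, counted from the separated molecules, by 10.9 kcal/mol. With the second, in electronic energy in the gas phase, the change from B3LYP-D3(BJ)/def2-SVP to M06-2X/def2-TZVP//B3LYP-D3(BJ)/def2-SVP raises the barrier, counted from the separated molecules, by 12.1 kcal/mol. A third functional comes next, and in electronic energy in the gas phase, the change from B3LYP-D3(BJ)/def2-SVP to PBE0-D3(BJ)/def2-TZVP//B3LYP-D3(BJ)/def2-SVP raises the barrier, counted from the separated molecules, by 5.7 kcal/mol. A fourth closes the round, and in electronic energy in the gas phase, the change from B3LYP-D3(BJ)/def2-SVP to ωB97X-D/def2-TZVP//B3LYP-D3(BJ)/def2-SVP raises the barrier, counted from the separated molecules, by 9.4 kcal/mol.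

Now we write up the barriers themselves. In the calculation, keeping the structures of the saddle point and of the minima on both sides as B3LYP-D3(BJ)/def2-SVP gave them, the barrier in electronic energy above the separated molecules in the gas phase is 13.8 kcal/mol at B3LYP-D3(BJ)/def2-SVP, 15.4 kcal/mol at B3LYP-D3(BJ)/6-31G(d), 24.7 kcal/mol at M06-2X/6-311+G(d,p), 25.9 kcal/mol at M06-2X/def2-TZVP, 19.5 kcal/mol at PBE0-D3(BJ)/def2-TZVP and 23.2 kcal/mol at ωB97X-D/def2-TZVP.

What lies between the two sides of the step? We go through the levels in the same order. On the board we write a reaction energy of 4.8 kcal/mol between the separate, relaxed molecules of the two sides, in electronic energy at B3LYP-D3(BJ)/def2-SVP in the gas phase. Beside it goes a reaction energy of 4.6 kcal/mol between the separate, relaxed molecules of the two sides, in electronic energy at B3LYP-D3(BJ)/6-31G(d)//B3LYP-D3(BJ)/def2-SVP in the gas phase. Then comes a reaction energy of 6.6 kcal/mol between the separate, relaxed molecules of the two sides, in electronic energy at M06-2X/6-311+G(d,p)//B3LYP-D3(BJ)/def2-SVP in the gas phase. The next entry is a reaction energy of 6.6 kcal/mol between the separate, relaxed molecules of the two sides, in electronic energy at M06-2X/def2-TZVP//B3LYP-D3(BJ)/def2-SVP in the gas phase. The third functional brings a reaction energy of 6.3 kcal/mol between the separate, relaxed molecules of the two sides, in electronic energy at PBE0-D3(BJ)/def2-TZVP//B3LYP-D3(BJ)/def2-SVP in the gas phase. The fourth brings a reaction energy of 4.2 kcal/mol between the separate, relaxed molecules of the two sides, in electronic energy at ωB97X-D/def2-TZVP//B3LYP-D3(BJ)/def2-SVP in the gas phase.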